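`C=C[C:4]#[N+:5][O-:8].C1COC([C:1]#[N:9])O1`

You have two bonds to make, C4-N9 and O8-C1, in this reaction: `C=C[C:4]#[N+:5][O-:8].C1COC([C:1]#[N:9])O1>>C=C[c:4]1[n:5][o:8][c:1](C2OCCO2)[n:9]1`. The step drawn here, read from left to right, is a 1,3-dipolar cycloaddition of a nitrile oxide to a nitrile. What is the molecule on the left of the plus sign? It is the nitrile oxide, `C=C[C:4]#[N+:5][O-:8]`: C4 is triple-bonded to N5, N5 bears the formal positive charge, and O8, attached to N5, bears the formal negative charge. C4 also carries a vinyl group. And its partner? That is the nitrile, `[N:9]#[C:1]C1OCCO1`: C1 is triple-bonded to N9, and C1 is attached to a five-membered ring of two oxygens and three carbons, at the ring carbon that stands between the two oxygens and carries one hydrogen. On the product side you find a single molecule, `C=C[c:4]1[n:5][o:8][c:1](C2OCCO2)[n:9]1`, drawn with no formal charges. Its new five-membered ring runs from C4 through N5, O8, C1 and N9 and back to C4. What is gone? No pair of atoms comes apart here: C4-N5 and N9-C1 are triple bonds in the reactants, and in the product you find each of them as a bond of the new ring. One set of geometries, optimised at B3LYP-D3(BJ)/def2-SVP, serves both levels; electronic energies in the gas phase are used throughout; by reaction energy is meant the difference between the separate, relaxed molecules of the two sides. This step's reaction energy reads -58.0 kcal/mol at M06-2X/def2-TZVP and -62.0 kcal/mol at ωB97M-V/def2-TZVP; that is a shift of -4.0 kcal/mol. For this class (66 counted steps), the median shift is -3.9 kcal/mol, with eight of ten between -4.5 kcal/mol and -2.7 kcal/mol; among those counted, this step lies inside that span. As to a further step of the class, the reaction energy at ωB97M-V/def2-TZVP is estimated as the one at M06-2X/def2-TZVP less 3.9 kcal/mol, usually to within 1.2 kcal/mol, that span's farthest reach from its median; such a margin covers the move from one level to the other and says nothing of the error left at the second. Applied to this step, the rule turns -58.0 kcal/mol into -61.9 kcal/mol (less 3.9 kcal/mol); the calculation at ωB97M-V/def2-TZVP has -62.0 kcal/mol; the difference, 0.1 kcal/mol, is inside the margin.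

How often such an estimate holds was counted on some computed cases of the class; for further cases it may hold less often.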